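How far along its path does the saddle point of this step lie, how does that go with the reaction energy, and does this step go with its class?

At the reactant end of the path, before any bond has started to change, stands `Cc1ccc(/[CH:6]=[CH:2]\[CH2:4][SiH3:9])cc1`; the product end of the path is `Cc1ccc([C@H:6]([CH:2]=[CH2:4])[SiH3:9])cc1`. The step drawn here, read from left to right, is a 1,3-silyl shift of an allylsilane.

In the reactant, a benzene ring carries a methyl group and, para to it, the carbon C6. C6 bears one hydrogen and is doubly bonded to C2, which also bears one hydrogen. C2 is singly bonded to C4, a methylene carbon, and C4 holds the silyl group, whose silicon atom Si9 carries three hydrogens. The chain C6, C2, C4 is therefore the allyl unit, with the ring at its C6 end and silicon at its C4 end.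

Between the two ends of the path, one bond forms and one breaks. Si9-C6 forms, a new bond from silicon to the carbon that bears the ring. Si9-C4 breaks. Within the carbon chain, C4-C2 rises to a double bond and C2-C6 drops to a single bond. Silicon thus passes from one end of the three-carbon unit to the other, across C2, and it keeps its three hydrogens. The benzene ring and its methyl group take no part in the bond changes.

The product reads differently at each of these atoms. C6 now bears four different groups: a hydrogen, the silyl group, the ring and the vinyl group made up of C2 and C4, and it is drawn as a stereocentre. C4 is a terminal methylene carbon with two hydrogens, and C2 keeps its one hydrogen. In the reactant the double bond stands directly on the ring; in the product C6 stands between the ring and the double bond. Of the three chain carbons, C6 alone bears a group besides hydrogen and silicon, and that group is the methyl-substituted ring.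

How far a bond has come means the share that it has made of its change in Wiberg bond order between the path's two ends; energies are electronic, at B3LYP-D3(BJ)/def2-SVP, in the gas phase, counted from the minimum at the reactant end of the path. 47.5 kcal/mol up to the saddle point, +4.2 kcal/mol from end to end of the path. At the saddle point Si9-C6 measures 2.40 Å (bond order 0.22) and Si9-C4 measures 2.41 Å (bond order 0.21). At the saddle point the two forming and breaking bonds have come 49% of their way on the mean; its class, 45 steps computed alike, has a median of 52%, with eight of ten from 50% to 54%: this step lies at the lower edge of that span, within a point of its end. These steps split at their median reaction energy, +4.2 kcal/mol: the less uphill half has its saddle points at a median of 51%, the other half at 53%: in this class the bonds have come less far at the saddle points of the less uphill steps; this step is of the less uphill half. Its class beside two others computed alike, in the order of their median reaction energies; each gives that median and the median of how far the bonds have come at the saddle points: a 1,3-dipolar cycloaddition of a nitrile oxide to an alkene, 1,474 steps: -34.6 kcal/mol, 26%; a transfer of two hydrogens from an amine borane to a carbonyl group, 148 steps: -16.1 kcal/mol, 38%; this step's class, 45 steps: +4.2 kcal/mol, 52%. Over the steps of this step's class the bond in Si9-C6's place is the further along at the saddle point in 0 of every 100, the one in Si9-C4's place in 100; in 0 the two are level or no call can be made; in this step Si9-C4 is the further along. Eight of ten or more of the steps of this step's class keep within 2 points of its median; allow for as much on a next step of the class; less far the less uphill that next step is. At the more reliable ωB97M-V/def2-TZVP the median reaction energy for the 1,3-dipolar cycloaddition of a nitrile oxide to an alkene would be about -45 kcal/mol in place of -34.6 kcal/mol.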